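`N#C[C:3]1(C#N)[CH2:1][N:9]1c1ccc(-c2ccccc2F)cc1`

A: Two cyano groups sit on C3, C1 is a methylene with two hydrogens, and N9 carries a phenyl ring whose para position bears a second phenyl ring, with a fluorine next to the link between the two rings. The step as drawn is `N#C[C:3]1(C#N)[CH2:1][N:9]1c1ccc(-c2ccccc2F)cc1>>N#C[C-:3](C#N)[N+:9](c1ccc(-c2ccccc2F)cc1)=[CH2:1]`.

B: What holds those atoms together on the left?

A: The reactant is drawn with a three-membered ring of two carbons and one nitrogen, an aziridine. Its corners are C1, C3 and N9.

B: Which of the three ring bonds is lost on the right?

A: The carbon-carbon one. C3-C1 breaks, and the right-hand side is an open chain in which the methylene carbon is bonded to the nitrogen and the nitrogen to the carbon with the cyano groups.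

B: Does the nitrogen keep both of its ring bonds?

A: Yes, and N9-C1 rises to a double bond. The bond from the nitrogen to the carbon with the cyano groups stays a single bond as drawn. N9 also keeps its aryl group and bears a formal positive charge.

B: Where does the formal negative charge stand?

A: On C3, the atom that holds both cyano groups. C3 and N9 are directly bonded, so the two opposite formal charges stand on neighbouring atoms of one neutral molecule. Nothing joins or leaves, and the aryl part and the cyano groups are drawn alike on both sides.

B: How high is the pass from the closed ring to the open form?

A: Energies are electronic, at B3LYP-D3(BJ)/def2-SVP; the barrier is counted from the minimum at the reactant end of the path; each number in a solvent rests on single points at the gas-phase geometries and is set against the gas phase; 0.5 kcal/mol or less counts as about the same. For this ring opening the calculation gives a barrier of 24.3 kcal/mol in the gas phase.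

B: In the conductor-like model acetonitrile lowers the barrier by 1.9 kcal/mol and toluene lowers it by 0.9 kcal/mol.

A: In SMD acetonitrile lowers the barrier by 1.8 kcal/mol and toluene lowers it by 1.2 kcal/mol.

B: Which of the two continuum models is used, the conductor-like one or SMD, moves the barrier by no more than 0.5 kcal/mol for either solvent.

A: The charges are IAO charges.

B: The labelled atoms are C1, the methylene carbon, C3, the carbon with the cyano groups, and N9, the nitrogen with the aryl group; C3-C1 breaks and N9-C1 rises to a double bond.

A: At the transition state the labelled atoms bear 0.15 e less charge, signs aside, than at the reactant end of the path.

B: Of every 100 steps computed alike whose labelled atoms bear over 0.10 e less charge, signs aside, at the transition state, acetonitrile in the conductor-like model lowers the barrier in 31, leaves it about the same in 36 and raises it in 33: this step is one of the 31 with the lower barrier; in SMD acetonitrile lowers this step's barrier. This step's gas-phase barrier is better taken from ωB97M-V/def2-TZVP, which on the same geometries gives 32.4 kcal/mol.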